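What can be read off the structure as drawn? The reactant `C=[C:7]=[CH:4][CH2:5][O:2]C` holds an allene whose middle carbon is C7. C7 is doubly bonded to C4, C4 is singly bonded to the methylene carbon C5, and C5 carries the ether oxygen O2, which bears a methyl group. In the second labelling, `C=[C:7]=[CH:4][CH2:5][O:2][CH3:9]`, that methyl carbon is C9 and one of its hydrogens is H9.

Which bonds change in each channel? In channel 1, `C=[C:7]=[CH:4][CH2:5][O:2]C>>C=[C:7]([O:2]C)[CH:4]=[CH2:5]`, C5-O2 breaks and O2-C7 forms. C4-C7 drops to a single bond and C5-C4 rises to a double bond. The reacting atoms O2, C5, C4 and C7 make a ring of four, and the product is one molecule, `C=CC(=C)OC`.

In channel 2, `C=[C:7]=[CH:4][CH2:5][O:2][CH3:9]>>C=[CH:7][CH:4]=[CH2:5].[O:2]=[CH2:9]`, C5-O2 breaks, C9-H9 breaks and C7-H9 forms. C9-O2 rises to a double bond, C5-C4 rises to a double bond, and C4-C7 drops to a single bond. Six atoms make the ring here, and two molecules result, `C=CC=C` and `C=O`.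

What would one expect from the structures alone? The forecaster reasoned that the four-membered arrangement would force the oxygen to bridge two carbons with orbital phases that should not suit a smooth shift. It pictured a stretched pair with separated charge or spin, which it thought would be costly without a surrounding medium. The forecaster argued that the six-membered hydrogen transfer would shift its bonds in a closed loop and should avoid any charge buildup, although giving up a methyl hydrogen would cost something. The forecaster expected that channel 2 would have the lower barrier by a clear gap.

How far have the bonds changed at each saddle point? For what follows, bond orders are Wiberg bond orders in the IAO basis and charges are IAO charges, at B3LYP-D3(BJ)/def2-SVP on the data set's geometries. In the four-membered ring, the two forming and breaking bonds have made 46% of their change in bond order on average at the transition state of channel 1. In the six-membered ring, the three forming and breaking bonds have made 47% of their change in bond order on average at the transition state of channel 2. On where both saddle points stand: the transition state is central in both channels.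

How evenly do the bonds of channel 2 share the change? On the hydrogen's two bonds: at the transition state of channel 2, C9-H9 and C7-H9 are about equally far along. On the ether bond: C5-O2 and C7-H9 are about equally far along at the transition state of channel 2. Side by side, the synchronicity at the transition state of channel 2, 0.98, is larger than that at the transition state of channel 1, 0.91.

Where does the charge sit? The calculation gives a charge of -0.44 e on O2 at the transition state of channel 1, a charge of 0.19 e on C7 and a charge of -0.07 e on C5. For the other ring it gives a charge of -0.40 e on O2 at the transition state of channel 2, a charge of 0.00 e on C7 and a charge of 0.11 e on H9.

How high are the barriers? For the energies, the level is B3LYP-D3/TZVP in the gas phase and the energies are given in electronic energy, unless something else is named; a barrier is counted from the reactant as the data set optimised it on its own. The energies are the RGD1 data set's own, at B3LYP-D3/TZVP; the set assigned each saddle point to its reaction with a trained classifier and reports no path followed from any of them at a DFT level; bond orders and charges are ours, at B3LYP-D3(BJ)/def2-SVP on the data set's geometries. On the two barriers: the blind forecast that channel 2 would have the lower barrier holds: the barrier in electronic energy at B3LYP-D3/TZVP in the gas phase (above the reactant as the data set optimised it on its own) on channel 1, 58.7 kcal/mol, is higher than that on channel 2, 41.9 kcal/mol. The calculation finds that the barrier in electronic energy at B3LYP-D3/TZVP in the gas phase (above the reactant as the data set optimised it on its own) of channel 2 lies 16.8 kcal/mol below that of channel 1. On the verdict between the two: channel 2 is favoured over channel 1, of the channels that the data set holds from this reactant. On the size of the gap: the blind forecast of 12.0 kcal/mol for the gap by which channel 2 would lie below the other, both barriers taken in electronic energy at B3LYP-D3/TZVP in the gas phase (above the reactant as the data set optimised it on its own), came out 4.8 kcal/mol too small.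

What do the two product sides give? According to the calculation, the reaction energy in electronic energy at B3LYP-D3/TZVP in the gas phase (between the molecules of the two sides, each as the data set optimised it on its own) on channel 1, -19.4 kcal/mol, is lower than that on channel 2, -6.0 kcal/mol.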